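Let us start with what the drawing tells us. One molecule is `[CH2:3]=[N+:5]=[N-:9]`: a methylene end, C3, then N5 carrying the formal positive charge, then the terminal N9 carrying the formal negative charge. The other is `CC(=O)C1=CC(=O)[CH:4]=[CH:2]C1=O`, a six-membered ring with two ring carbonyl groups and two ring double bonds. One of those double bonds bears the acetyl group. The other one, C2-C4, bears only hydrogens, and each of its carbons sits directly beside a ring carbonyl carbon. C2 is next to the carbonyl group that also neighbours the acetyl-bearing carbon; C4 is next to the other carbonyl group.

Now we read off the product, `CC(=O)C1=CC(=O)[C@@H:4]2[N:9]=[N:5][CH2:3][C@@H:2]2C1=O`. C3-C2 forms and N9-C4 forms, so a second ring is fused onto the six-membered one. C2-C4 drops to a single bond, and C3-N5 drops to a single bond too. C2 and C4 both become stereocentres. At the saddle point the reacting atoms C3, N5, N9, C4 and C2 form a ring of five atoms.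

We found all stationary points, the saddle point and the minima on both sides, at B3LYP-D3(BJ)/def2-SVP; every other level we look at is a single point on those structures. Before any energy goes on the board, the convention: what follows is electronic energy at B3LYP-D3(BJ)/def2-SVP in the gas phase wherever nothing else is named, with each barrier counted from the separated molecules.

What we want to know is this. How much does the barrier of this one step depend on the level we quote it at? Which way does each change of level shift it, and by how much?

We take the shifts before the barriers, beginning with the level closest in name to the geometry's own. The calculation finds that in electronic energy in the gas phase, the change from B3LYP-D3(BJ)/def2-SVP to B3LYP/def2-SVP//B3LYP-D3(BJ)/def2-SVP raises the barrier, counted from the separated molecules, by 7.3 kcal/mol. Next we keep the name of the starting level and exchange only its basis set: in electronic energy in the gas phase, the change from B3LYP-D3(BJ)/def2-SVP to B3LYP-D3(BJ)/def2-TZVP//B3LYP-D3(BJ)/def2-SVP raises the barrier, counted from the separated molecules, by 2.1 kcal/mol. For the remaining level on our board, in electronic energy in the gas phase, the change from B3LYP-D3(BJ)/def2-SVP to ωB97M-V/def2-TZVP//B3LYP-D3(BJ)/def2-SVP raises the barrier, counted from the separated molecules, by 3.3 kcal/mol.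

With the shifts written down, we can put the barriers themselves beside them, same starting point, same order of levels. How high is the saddle point in each case? Written out in one line, with the saddle point and the minima on both sides kept as optimised at B3LYP-D3(BJ)/def2-SVP, the barrier in electronic energy above the separated molecules in the gas phase comes to 5.3 kcal/mol at B3LYP-D3(BJ)/def2-SVP, 12.6 kcal/mol at B3LYP/def2-SVP, 7.3 kcal/mol at B3LYP-D3(BJ)/def2-TZVP and 8.6 kcal/mol at ωB97M-V/def2-TZVP.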